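Which bonds have to be made here, and which broken? Read them off the reaction as drawn: `n1cccc(-c2c[nH]c(Nc3cccc(NC(c4ccc(-[c:11]5[n:5][n:7][c:1](C)[n:3][n:10]5)cc4)=O)c3)n2)c1.O(C)[CH:6]=[CH2:9]>>n1c(c[nH]c1Nc1cccc(c1)NC(c1ccc(cc1)[C@@:11]12[N:10]=[N:3][C@@:1]([N:7]=[N:5]2)(C)[C@H:6]([CH2:9]1)OC)=O)-c1cnccc1`. Two bonds form, C11-C9 and C1-C6, and you find none that breaks outright. In kind, the step is a cycloaddition of an alkene to a tetrazine, as far as the bicycle that still holds nitrogen. Now look closer at the atoms. The ring of the substrate runs C1, N3, N10, C11, N5, N7. C9 is the methylene end of the methyl vinyl ether, and C6 is the carbon bearing the methoxy group. In the product, C9-C6 has dropped to a single bond. N3-N10 and N5-N7 each rise to a double bond. C1-N3, C1-N7, N10-C11 and C11-N5 each drop to a single bond.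

What sits on the reacting atoms? C1 carries a methyl group, C11 carries a benzene ring with the amide side chain, C6 carries the methoxy group and one hydrogen, and C9 carries two hydrogens. So each new bond joins one ring carbon to one alkene carbon, and the two ring carbons bear different groups. That leaves you with open questions. Are the two new bonds equally formed at the transition state? Does charge pass from one molecule to the other? How high does the barrier lie, and where does the step come out? The origin of the energies and structures is OrbMol v2 (a neural network potential). The potential was trained to match ωB97M-V with def2-TZVPD. Energies and geometries both include a correction from a small network trained on related steps at the potential's target DFT level.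

Take the lengths. How long are the two contacts at the transition state? C11-C9 in the transition state, 1.99 Å, is shorter than C1-C6, 2.21 Å. Set beside that a C11-C9 distance of 1.55 Å in the path's last minimum and a C1-C6 distance of 1.56 Å at the path's end.

How much bonding do those contacts carry? One convention is needed here: GFN2-xTB yielded the Wiberg bond orders and the charges. The two new bonds carry a bond order of 0.41 for C11-C9 in the transition structure and a bond order of 0.25 for C1-C6. What about the alkene? Its carbons show a bond order of 1.43 for C9-C6. And the ring? The nitrogen pairs show a bond order of 1.54 for N3-N10 and a bond order of 1.56 for N5-N7. Around C1 you find a bond order of 1.25 for C1-N3 and a bond order of 1.24 for C1-N7. Around C11 you find a bond order of 1.19 for N10-C11 and a bond order of 1.17 for C11-N5.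

Does charge move between the two molecules? The methyl vinyl ether has given up electron density at the transition state, and the substrate has taken up electron density at the saddle point.

Now for the energies. Before any of them, fix the setting: gas-phase electronic energy, with barriers counted from the isolated molecules. How high, then, is the barrier? The computation yields a 14.5 kcal/mol barrier. And for the step as a whole, you have an energy of reaction of -17.0 kcal/mol, between the separate, relaxed molecules of both sides. A single initial conformer stands behind the barrier.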